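`CC[C:4](C)=[N+:9]=[N-:3].CS[C:5]#[CH:8]`

Bonds to settle for this step: C4-C8 and N3-C5 have to be made, and no bonded pair of atoms comes apart, in `CC[C:4](C)=[N+:9]=[N-:3].CS[C:5]#[CH:8]>>CC[C@:4]1(C)[N:9]=[N:3][C:5](SC)=[CH:8]1`.

The step drawn here, read from left to right, is a 1,3-dipolar cycloaddition of a diazo compound to an alkyne.

On the left stands the diazo compound `CC[C:4](C)=[N+:9]=[N-:3]`, whose chain runs C4, N9, N3, with a double bond from C4 to N9 and another from N9 to N3. N9 carries a formal positive charge and N3 a formal negative charge. C4 bears a methyl group and an ethyl group and has no hydrogen. Its partner is the alkyne `[CH:8]#[C:5]SC`, with a triple bond between C5 and C8: C5 bears the methylthio group through sulfur, and C8 is the terminal carbon with one hydrogen.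

On the right stands `CC[C@@:4]1(C)[CH:8]=[C:5](SC)[N:3]=[N:9]1`, a five-membered ring of C4, N9, N3, C5 and C8, with both formal charges gone. C4-N9 drops to a single bond, C8-C5 drops to a double bond, and N9 and N3 are doubly bonded in the ring. C4 now carries four different partners, methyl, ethyl, N9 and C8, and the product is drawn as one enantiomer. The methylthio group on C5 stands next to N3, and the hydrogen-bearing C8 next to C4.

One set of geometries, optimised at B3LYP-D3(BJ)/def2-SVP, serves both levels; by reaction energy is meant the difference between the separate, relaxed molecules of the two sides; the energies are electronic, in the gas phase.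

This step's reaction energy reads -57.9 kcal/mol at B3LYP-D3(BJ)/def2-SVP and -52.0 kcal/mol at B3LYP-D3(BJ)/def2-TZVP; the shift is +5.9 kcal/mol.

For this class (479 counted steps), shifts run from +4.5 kcal/mol to +7.5 kcal/mol in eight cases of ten, with a median of +5.4 kcal/mol; this step, one of those counted, lies inside that span.

For a further step of this class, the class's rule gives its reaction energy at B3LYP-D3(BJ)/def2-TZVP as the one at B3LYP-D3(BJ)/def2-SVP plus 5.4 kcal/mol, with a margin of 2.1 kcal/mol, as far as that span reaches from the median; that margin is on the change of level alone.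

For this step the rule yields -57.9 kcal/mol plus 5.4 kcal/mol, that is -52.5 kcal/mol, where B3LYP-D3(BJ)/def2-TZVP gives -52.0 kcal/mol; the difference, 0.5 kcal/mol, is inside the margin. With the geometries unchanged, a better level, ωB97M-V/def2-TZVP, gives this step a reaction energy of -60.4 kcal/mol.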